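Bonds to make and break in `c1c(scc1)[C@H]1[C@H]([C:8]([O-:6])=O)C(=O)N1c1ccccc1.C[CH2:1][Br:3]>>[C@H]1([C:8](=O)[O:6][CH2:1]C)[C@H](c2sccc2)N(C1=O)c1ccccc1.[Br-:3]`: O6-C1 forms, C1-Br3 breaks. O6 is the oxygen with the formal negative charge in the substrate, and it is bonded to C8. C1 is the methylene carbon of the bromoethane, bonded to Br3 and to a methyl group. In the product O6 is bonded to C1, and Br3 stands alone as bromide. The four-membered ring of the substrate, with its phenyl and thiophene substituents, is drawn the same on both sides. The drawing shows a halide displacement at carbon by a carboxylate.

Open questions for myself: how high is the saddle point, and does that height stay one number once the kind of energy and the zero of the count change?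

Convention for these notes: the zero is the separated molecules, with gas-phase electronic energy, if nothing else is said. Energies and coordinates are those of a neural network potential named OrbMol v2. The calculation gives the step a barrier of 3.4 kcal/mol, in electronic energy, above the isolated molecules. The barrier rests on a single starting conformer.

The next kind of energy here is free energy, with low modes treated after Grimme. In that treatment each vibration's entropy lies between that of a harmonic oscillator and that of a free rotor, the softer vibrations nearer the rotor, while zero-point energy and enthalpy stay harmonic. The same saddle point carries a barrier of 16.2 kcal/mol, in free energy (low modes treated after Grimme, 1 atm and 298 K), above the separate molecules. Free energy instead of electronic energy raises the barrier counted from the isolated molecules by 12.8 kcal/mol.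

Now the zero of the count: the two molecules apart, or the two partners sitting together? The second choice comes out as a barrier of 16.0 kcal/mol, in electronic energy, above the complex of both partners. From the complex of the two partners the electronic barrier is 12.6 kcal/mol higher than from the separated molecules. With the other kind of energy, this choice carries a barrier of 16.8 kcal/mol, in free energy, above the complex of the two partners. The potential aims to copy ωB97M-V in def2-TZVPD.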